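We start with what the forecaster could see: the two structures, the bonds that change, the level and the medium, and no number of the calculation. Let us put the step on the board: `C=CC[N+:8](=[CH2:9])[O-:1].CC[C:2]#[C:7]C(C)=O>>C=CC[N:8]1[CH2:9][C:2](CC)=[C:7](C(C)=O)[O:1]1`. The step drawn here, read from left to right, is a 1,3-dipolar cycloaddition of a nitrone to an alkyne. Partner A is `C=CC[N+:8](=[CH2:9])[O-:1]`, which bears O1, N8 and C9, and partner B is `CC[C:2]#[C:7]C(C)=O`, which bears C2 and C7.

Let us read the drawing slowly. In partner A, N8 carries the positive formal charge, O1 carries the negative one, and C9 is the methylene end of the unit, doubly bonded to N8; an allyl group stands on N8 as well. In partner B, the triple bond joins C2 and C7, with an ethyl group on C2 and an acetyl group on C7. Two bonds form, C9-C2 and O1-C7, and a ring of five atoms closes through N8, C9, C2, C7 and O1. C9-N8 drops to a single bond, and C2-C7 drops from a triple to a double bond.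

The forecaster reasoned that the acetyl group on C7 would withdraw electron density and leave C2 as the electrophilic end of the triple bond. The forecaster mistook C9 for the end with the larger share of the nucleophilic character, which in a nitrone is the oxygen, and so reasoned that the C9-C2 contact should develop first. It expected O1-C7 to lag behind. The forecaster expected the carbon-carbon distance to be distinctly shorter than the carbon-oxygen distance at the saddle point. The forecaster judged that the linear alkyne carbons would have to bend at some cost. The forecaster reasoned that the ethyl group on C2 should add some resistance to attack there. The complex of the two partners was thought to enjoy some stabilization already. The forecaster guessed a figure for the climb from that complex. The forecaster reasoned that a strongly exothermic closure should leave the saddle point looking like the loosely bound reactants, with both forming bonds still long. It concluded that the transition state would be early.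

Now the calculation, and we take the distances first. The optimised structure has a C9-C2 distance of 2.05 Å at the transition state, and the forecast of 2.15 Å for C9-C2 turned out 0.10 Å too long, which counts as a hit. The saddle point also has an O1-C7 distance of 2.30 Å, and the forecast of 2.50 Å for O1-C7 turned out 0.20 Å too long. For scale we go to the ring itself: the path ends with a C9-C2 distance of 1.51 Å at the product end of the path and an O1-C7 distance of 1.38 Å.

Next we ask what the climb costs. Energies are given in electronic energy at ωB97M-V/def2-TZVP//B3LYP-D3(BJ)/def2-SVP in the gas phase and a barrier is counted from the complex of the two partners, unless something else is named. Level after level on the same structures (the saddle point and the minima on both sides, from B3LYP-D3(BJ)/def2-SVP), the barrier in electronic energy above the complex of the two partners in the gas phase reads 14.7 kcal/mol at B3LYP-D3(BJ)/def2-SVP, 17.8 kcal/mol at M06-2X/6-311+G(d,p), 18.5 kcal/mol at M06-2X/def2-TZVP, 16.6 kcal/mol at ωB97X-D/def2-SVP and 17.1 kcal/mol at ωB97M-V/def2-TZVP. The blind forecast of 14.0 kcal/mol for the barrier in electronic energy above the complex of the two partners at ωB97M-V/def2-TZVP//B3LYP-D3(BJ)/def2-SVP in the gas phase turned out 3.1 kcal/mol too low. The whole step, from one end of the path to the other, comes to a -44.9 kcal/mol reaction energy at ωB97M-V/def2-TZVP//B3LYP-D3(BJ)/def2-SVP in the gas phase, in electronic energy, between the minima at the two ends of the path.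

We turn to the look of the saddle point. The charges are IAO charges and the bond orders are of Wiberg's kind, in the IAO basis, at B3LYP-D3(BJ)/def2-SVP. How far have the forming bonds come? The saddle point carries a C9-C2 bond order of 0.41 at the transition state and an O1-C7 bond order of 0.23. C9-C2 has made 41% of its change in bond order, and O1-C7 has made 22% of its change in bond order. On average the two forming bonds stand at 32% of their change in bond order. The path has a single stage. The blind forecast that the transition state would be early holds: this is an early transition state.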